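Bonds to make and break, read off the drawing `Br[c:3]1o[cH:4][cH:5][cH:9]1.N#C[C:7]#[CH:6]>>N#C[C:7]1=[CH:6][C@H:4]2O[C@:3]1(Br)[CH:9]=[CH:5]2`: C3-C7 and C4-C6 are the new ones, and no bond is lost outright. As drawn, from left to right, this step is a Diels-Alder reaction with an alkyne as the dienophile. Left side, two molecules. One is a bromofuran, a five-membered ring of one oxygen and four carbons: C3 carries the bromine and is bonded to the ring oxygen and C9, while C4, on the other side of the oxygen, carries a hydrogen and is bonded to C5. The other is cyanoacetylene, where C7 carries the cyano group and C6 a hydrogen. Right side, one molecule, a bicycle: a six-membered carbon ring with the furan oxygen as a one-atom bridge across it. In the product, C3 is bonded to bromine, oxygen, C9 and the cyano-bearing C7, with no hydrogen on it. C4 is bonded to its hydrogen, oxygen, C5 and C6. Both are stereocentres as drawn. C3-C9 drops to a single bond, C5-C4 drops to a single bond, and C9-C5 rises to a double bond. C7-C6, the triple bond of the alkyne, is a double bond on the product side. All energies are electronic energies in the gas phase; one set of geometries, optimised at B3LYP-D3(BJ)/def2-SVP, serves both levels; a reaction energy is the difference between the separate, relaxed molecules of the two sides. This step's reaction energy is -7.6 kcal/mol at B3LYP/def2-SVP and -15.1 kcal/mol at B3LYP-D3(BJ)/def2-SVP: the reaction energy shifts by -7.5 kcal/mol. Within the class, over 121 counted steps, the median shift is -8.6 kcal/mol and eight of ten fall between -10.8 kcal/mol and -6.9 kcal/mol; this step, one of those counted, lies inside that span. On a further step of the class, the class's rule gives that step's reaction energy at B3LYP-D3(BJ)/def2-SVP as the one at B3LYP/def2-SVP less 8.6 kcal/mol, with a margin of 2.2 kcal/mol, that span's farthest reach from its median; the margin is on the shift between the two levels alone, not on how accurate either level is. This step by the rule: -7.6 kcal/mol less 8.6 kcal/mol comes to -16.2 kcal/mol; the calculation at B3LYP-D3(BJ)/def2-SVP has -15.1 kcal/mol; the two values lie 1.1 kcal/mol apart, inside the margin.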